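Question: how high is the barrier for the addition of `CN=O` to `CC1=CC=CC1`, and how does the number depend on the level at which it is evaluated?

The answer starts with the structures as drawn. The diene `C[C:3]1=[CH:7][CH:2]=[CH:5]C1` is a five-membered carbon ring holding two conjugated double bonds, C3 to C7 and C2 to C5, joined through C7 and C2. C3 carries a methyl group and is bonded to the ring methylene group. C5 carries a hydrogen and is bonded to the same methylene group from the other side. The partner `C[N:1]=[O:8]` has a double bond between N1 and O8, and N1 carries a methyl group. In the product `C[C@:3]12C[C@H:5]([CH:2]=[CH:7]1)[N:1](C)[O:8]2` the nitrogen is attached to C5 and the oxygen to the methyl-bearing C3. Two bonds form: C5-N1 forms and C3-O8 forms. C2-C7 rises to a double bond. C5-C2 drops to a single bond, C7-C3 drops to a single bond, and N1-O8 drops to a single bond. The whole change reads `C[C:3]1=[CH:7][CH:2]=[CH:5]C1.C[N:1]=[O:8]>>C[C@:3]12C[C@H:5]([CH:2]=[CH:7]1)[N:1](C)[O:8]2`. At the saddle point the reacting atoms form a ring of six atoms, and the arrangement is exo.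

The saddle point and the minima on both sides of it were optimised at B3LYP-D3(BJ)/def2-SVP, and every other level enters as a single point on those geometries. Three things are open. How high is the barrier at the level of the geometries? What does each of the other levels give for it? How large is each shift against the level of the geometries, and in which direction? One convention is needed beforehand: the level is B3LYP-D3(BJ)/def2-SVP in the gas phase and the energies are given in electronic energy, unless something else is named; a barrier is counted from the separated molecules.

For the barriers, the barrier in electronic energy above the separated molecules in the gas phase, always with the saddle point and the minima on both sides as optimised at B3LYP-D3(BJ)/def2-SVP, comes to 11.3 kcal/mol at B3LYP-D3(BJ)/def2-SVP, 17.1 kcal/mol at B3LYP/6-31G(d), 17.7 kcal/mol at B3LYP/def2-SVP, 13.0 kcal/mol at PBE0-D3(BJ)/def2-TZVP, 18.2 kcal/mol at ωB97X-D/6-311+G(d,p) and 16.8 kcal/mol at ωB97X-D/def2-SVP.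

The reaction energies come next, in the same order of levels. The level of the geometries yields a reaction energy in electronic energy between the separate, relaxed molecules of the two sides at B3LYP-D3(BJ)/def2-SVP in the gas phase that comes to -17.5 kcal/mol. Next stands a reaction energy in electronic energy between the separate, relaxed molecules of the two sides at B3LYP/6-31G(d)//B3LYP-D3(BJ)/def2-SVP in the gas phase that comes to -11.9 kcal/mol. Then comes a reaction energy in electronic energy between the separate, relaxed molecules of the two sides at B3LYP/def2-SVP//B3LYP-D3(BJ)/def2-SVP in the gas phase that comes to -11.5 kcal/mol. The fourth value is a reaction energy in electronic energy between the separate, relaxed molecules of the two sides at PBE0-D3(BJ)/def2-TZVP//B3LYP-D3(BJ)/def2-SVP in the gas phase that comes to -20.0 kcal/mol. The fifth is a reaction energy in electronic energy between the separate, relaxed molecules of the two sides at ωB97X-D/6-311+G(d,p)//B3LYP-D3(BJ)/def2-SVP in the gas phase that comes to -17.2 kcal/mol. The sixth is a reaction energy in electronic energy between the separate, relaxed molecules of the two sides at ωB97X-D/def2-SVP//B3LYP-D3(BJ)/def2-SVP in the gas phase that comes to -21.2 kcal/mol.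

What remains is the set of shifts in the barrier. In electronic energy in the gas phase, the change from B3LYP-D3(BJ)/def2-SVP to B3LYP/6-31G(d)//B3LYP-D3(BJ)/def2-SVP raises the barrier, counted from the separated molecules, by 5.8 kcal/mol. In electronic energy in the gas phase, the change from B3LYP-D3(BJ)/def2-SVP to B3LYP/def2-SVP//B3LYP-D3(BJ)/def2-SVP raises the barrier, counted from the separated molecules, by 6.3 kcal/mol. In electronic energy in the gas phase, the change from B3LYP-D3(BJ)/def2-SVP to PBE0-D3(BJ)/def2-TZVP//B3LYP-D3(BJ)/def2-SVP raises the barrier, counted from the separated molecules, by 1.7 kcal/mol. In electronic energy in the gas phase, the change from B3LYP-D3(BJ)/def2-SVP to ωB97X-D/6-311+G(d,p)//B3LYP-D3(BJ)/def2-SVP raises the barrier, counted from the separated molecules, by 6.9 kcal/mol. In electronic energy in the gas phase, the change from B3LYP-D3(BJ)/def2-SVP to ωB97X-D/def2-SVP//B3LYP-D3(BJ)/def2-SVP raises the barrier, counted from the separated molecules, by 5.4 kcal/mol.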